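In the reaction `C1CC[C:2](=[CH2:5])[C:9](=[CH2:4])C1.C=C[CH:1]=[O:8]>>C=C[C@@H:1]1[CH2:4][C:9]2=[C:2](CCCC2)[CH2:5][O:8]1`, a vinyl group and a hydrogen sit on C1, the carbonyl carbon of propenal `C=C[CH:1]=[O:8]`, and the oxygen O8 is bonded to C1 alone. As drawn, from left to right, this step is a hetero-Diels-Alder reaction of a diene with a heterodienophile. The diene `[CH2:4]=[C:9]1CCCC[C:2]1=[CH2:5]` is a six-membered carbocycle in which two neighbouring ring carbons, C2 and C9, are joined by a single bond. Each of these two carbons bears an exocyclic methylene group: C5 sits on C2, and C4 sits on C9. The methylene carbons C4 and C5 each carry two hydrogens and no other substituent. The product side holds one molecule, `C=C[C@@H:1]1[CH2:4][C:9]2=[C:2](CCCC2)[CH2:5][O:8]1`. C4-C1 is a new bond, and C5-O8 is a new bond. C1-O8, C4-C9 and C2-C5 each drop to a single bond, and C9-C2 rises to a double bond. The new six-membered ring contains C1, C4, C9, C2, C5 and O8, with O8 as an ether oxygen between C1 and C5, and it is fused to the carbocycle at C9-C2. C1 is a stereocentre of the product, drawn with a defined configuration, whereas neither reactant has a stereocentre. The geometries come from B3LYP-D3(BJ)/def2-SVP and stay the same at both levels; the comparison is of electronic energies in the gas phase; reaction energies are differences between the separate, relaxed molecules of the two sides. From B3LYP/def2-SVP to B3LYP-D3(BJ)/def2-SVP this step's reaction energy goes from -21.6 kcal/mol to -27.0 kcal/mol: the reaction energy shifts by -5.4 kcal/mol. For this class (648 counted steps), shifts run from -8.3 kcal/mol to -5.1 kcal/mol in eight cases of ten, with a median of -6.7 kcal/mol; among those counted, this step lies inside that span. As to a further step of the class, the estimate of the reaction energy at B3LYP-D3(BJ)/def2-SVP is the value at B3LYP/def2-SVP less 6.7 kcal/mol, allowing 1.6 kcal/mol (how far the span above reaches from its median); that margin is on the change of level alone. This step by the rule: -21.6 kcal/mol less 6.7 kcal/mol comes to -28.3 kcal/mol, against -27.0 kcal/mol at B3LYP-D3(BJ)/def2-SVP, a gap of 1.3 kcal/mol, inside the margin.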